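The groups on and beside the reacting atoms can be read from the reaction as drawn, `COC[C:6]1=[CH:4][C@@H:1](C)[N:9]=[N:2][CH2:8]1>>COC[C:6](/[CH:4]=[CH:1]/C)=[CH2:8].[N:9]#[N:2]`. The step drawn here, read from left to right, is a retro-Diels-Alder loss of dinitrogen from a 3,6-dihydropyridazine to a diene. The reactant `COC[C:6]1=[CH:4][C@@H:1](C)[N:9]=[N:2][CH2:8]1` is a six-membered ring of four carbons and two nitrogens, running C1, N9, N2, C8, C6, C4 and back to C1. N9 and N2 share the ring's nitrogen-nitrogen double bond and carry no substituent. C4 and C6 share its carbon-carbon double bond. C1 carries a methyl group and one hydrogen and is a stereocentre as drawn. C8, on the other side of the nitrogen pair, is a ring methylene carrying two hydrogens and no other group. C6 carries a methoxymethyl group, joined through that group's methylene carbon, with the ether oxygen two bonds from C6. C4 carries one hydrogen. The two carbons bonded to nitrogen are different as drawn: C1 is substituted by methyl, and C8 is unsubstituted. In the step, C1-N9 breaks and C8-N2 breaks, which opens the ring at both carbon-nitrogen links. N2-N9 rises to a triple bond, and the two nitrogens depart as dinitrogen, `N#N`. C4-C6 drops to a single bond, C1-C4 rises to a double bond and C6-C8 rises to a double bond. No bond forms between atoms that were unbonded in the reactant. The diene `[CH2:8]=[C:6](/[CH:4]=[CH:1]/C)COC` is an open chain whose new double bonds are C1-C4, drawn trans, and C6-C8. C8 is now a terminal methylene, C6 bears the methoxymethyl group, and C1 bears the methyl group and one hydrogen, with its stereocentre gone. Barriers from the reactant at its lowest located minimum, in electronic energy, in the gas phase, on geometries optimised at B3LYP-D3(BJ)/def2-SVP. This step's barrier is 8.6 kcal/mol at B3LYP-D3(BJ)/def2-SVP and 7.9 kcal/mol at B3LYP-D3(BJ)/def2-TZVP: it moves by -0.7 kcal/mol. In its class, 326 steps computed alike, the same change comes to -1.7 kcal/mol in the median and to between -2.0 kcal/mol and -1.2 kcal/mol in eight of ten: this step lies over the upper end of that span. A next step of this class computed alike: its barrier at B3LYP-D3(BJ)/def2-SVP plus the class's median, give or take 0.5 kcal/mol, is what to expect at B3LYP-D3(BJ)/def2-TZVP: it held in eight of ten or more of these steps. For this step the sum did not come within the allowance: 6.9 kcal/mol, 1.0 kcal/mol from its barrier at B3LYP-D3(BJ)/def2-TZVP.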